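I begin at the reactant end, where every bond stands as drawn. The step is `COC[C@@:2]1([N+:8](=[O:5])[O-:1])CCCCC[CH2:6]1>>COC[C:2]1=[CH:6]CCCCC1.[N:8](=[O:5])[OH:1]`. As drawn, from left to right, this step is a five-centre loss of nitrous acid from a nitroalkane.

I read the left side atom by atom. The ring has seven carbon atoms. C2 is one of them and carries no hydrogen. It bears a methoxymethyl chain and the nitro group, joined through N8. N8 has the formal plus charge. O1 has the formal minus charge. O5 is the doubly bonded oxygen. C6 is the ring neighbour of C2. It carries two hydrogens, and H6 is one of these.

Now the right side. There are two molecules. The ring still has seven carbon atoms and now contains a double bond. C6-C2 rises to a double bond. The other molecule is built from N8, O5, O1 and H6, with the former H6 on O1. The methoxymethyl chain is the same on both sides.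

I can list the changes. H6-O1 forms. H6-C6 breaks. C2-N8 breaks. One bond forms and two break. The hydrogen moves from carbon to oxygen, and the nitrogen leaves the ring carbon.

What stays open is the path between the two sides: the height of its summit and the place of that summit. I settle my terms now. Here the level is B3LYP-D3(BJ)/def2-SVP in the gas phase, energies are told in electronic energy and a barrier is measured from the minimum at the reactant end of the path, save where something else is named. By bond order is meant the Wiberg bond order in the IAO basis, by charge the IAO charge.

I put my eye on H6, which has O1 to reach, and on N8, which has C2 to leave. Once 24% of the stretch of the path in which the bonds change lies behind, the electronic energy at B3LYP-D3(BJ)/def2-SVP in the gas phase has come to 15.3 kcal/mol above the minimum at the reactant end of the path; H6-O1 measures 2.01 Å (bond order 0.03), H6-C6 measures 1.10 Å (0.89), C2-N8 measures 1.93 Å (0.58).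

I note those three distances and keep going. Where does the transition state lie? 82% of the stretch of the path in which the bonds change lies before the transition state.

How high does it stand? The climb comes out as a barrier of 38.8 kcal/mol above the minimum at the reactant end of the path, in electronic energy at B3LYP-D3(BJ)/def2-SVP in the gas phase. Beside it stands a barrier of 42.1 kcal/mol above the minimum at the reactant end of the path, in electronic energy at ωB97M-V/def2-TZVP//B3LYP-D3(BJ)/def2-SVP in the gas phase.

Do I call this transition state early or late? Early or late is judged here by the bond orders: on average the three forming and breaking bonds have come 61% of their way at the transition state (early under 40%, late over 60%), which makes it late; the place on the way, in per cent of the stretch, is a second measure.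

I write down one plain fact about the whole path. Along the path the bonds change in one stage.

Then I return to H6 and N8, beyond the transition state. Once 98% of the stretch of the path in which the bonds change lies behind, the electronic energy at B3LYP-D3(BJ)/def2-SVP in the gas phase has come to 28.4 kcal/mol above the minimum at the reactant end of the path; H6-O1 measures 1.00 Å (bond order 0.72), H6-C6 measures 1.74 Å (0.10), C2-N8 measures 2.37 Å (0.05). From the point at 98% of that stretch the energy has 18.9 kcal/mol yet to fall to the minimum at the product end of the path. The calculation gives a reaction energy that comes to 9.5 kcal/mol between the minima at the two ends of the path, in electronic energy at B3LYP-D3(BJ)/def2-SVP in the gas phase.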